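`CC(C)/[CH:1]=[S+:5]/[O-:7].C[C:9](C=O)=[CH2:3]`

Start with the ring of five atoms in which the bonds change, C1, S5, O7, C3 and C9, and look at the step as it is drawn: `CC(C)/[CH:1]=[S+:5]/[O-:7].C[C:9](C=O)=[CH2:3]>>CC(C)[C@H:1]1[S:5][O:7][CH2:3][C@@:9]1(C)C=O`. What do you see on the left? In the left-hand molecule C1 carries an isopropyl group and a hydrogen and is doubly bonded to S5, and S5 carries O7, with a formal plus charge on S5 and a formal minus charge on O7. In the other molecule C9 is doubly bonded to the methylene end C3, and C9 also holds a methyl group and an aldehyde group. What has to change on the way to the right side? Two bonds form, C1-C9 and O7-C3. C1-S5 drops to a single bond. C9-C3 drops to a single bond. The step drawn here, read from left to right, is a 1,3-dipolar cycloaddition of a sulfine (a thiocarbonyl oxide) to an alkene. The saddle point between the two sides is an endo one, with the aldehyde's carbonyl group s-trans to the reacting C9-C3 double bond.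

Now, how high is the barrier of this step? Is that one number, or several? What happens to it when the level of theory changes, and what happens when a solvent model replaces the gas phase?

To speak of a height at all, you need a convention: barriers are counted from the separated molecules; unless something else is named they are given in electronic energy, in the gas phase, at ωB97M-V/def2-TZVP//B3LYP-D3(BJ)/def2-SVP. For this saddle point the calculation arrives at a 17.0 kcal/mol barrier in electronic energy above the separated molecules at ωB97M-V/def2-TZVP//B3LYP-D3(BJ)/def2-SVP in the gas phase.

Is that the only correct figure for the same structure? Keep the geometries and change the level of theory. On the geometries optimised at B3LYP-D3(BJ)/def2-SVP, the saddle point's and those of the minima on both sides, the barrier in electronic energy above the separated molecules in the gas phase comes to 4.6 kcal/mol at B3LYP-D3(BJ)/def2-SVP, 9.5 kcal/mol at M06-2X/6-311+G(d,p), 7.6 kcal/mol at M06-2X/6-31G(d), 4.0 kcal/mol at PBE0-D3(BJ)/def2-SVP and 17.0 kcal/mol at ωB97M-V/def2-TZVP.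

How far does each of the others stand from the level that produced the geometries? Set against B3LYP-D3(BJ)/def2-SVP, M06-2X/6-311+G(d,p)//B3LYP-D3(BJ)/def2-SVP raises the barrier, counted from the separated molecules, by 4.9 kcal/mol, both in electronic energy in the gas phase. In the same comparison, set against B3LYP-D3(BJ)/def2-SVP, M06-2X/6-31G(d)//B3LYP-D3(BJ)/def2-SVP raises the barrier, counted from the separated molecules, by 2.9 kcal/mol, both in electronic energy in the gas phase. Next, set against B3LYP-D3(BJ)/def2-SVP, PBE0-D3(BJ)/def2-SVP//B3LYP-D3(BJ)/def2-SVP moves the barrier, counted from the separated molecules, by 0.6 kcal/mol, which counts as about the same, both in electronic energy in the gas phase.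

Does the medium move the barrier as well? You have two solvents to look at, each with two continuum models. Going from the gas phase to a conductor-like polarizable continuum model of acetonitrile at B3LYP-D3(BJ)/def2-SVP, in electronic energy, raises the barrier, counted from the separated molecules, by 2.7 kcal/mol. With the other model of that solvent, going from the gas phase to the SMD (solvation model based on density) continuum model of acetonitrile at B3LYP-D3(BJ)/def2-SVP, in electronic energy, raises the barrier, counted from the separated molecules, by 2.2 kcal/mol. For the second solvent, going from the gas phase to a conductor-like polarizable continuum model of toluene at B3LYP-D3(BJ)/def2-SVP, in electronic energy, raises the barrier, counted from the separated molecules, by 1.4 kcal/mol. And with its other model, going from the gas phase to the SMD (solvation model based on density) continuum model of toluene at B3LYP-D3(BJ)/def2-SVP, in electronic energy, raises the barrier, counted from the separated molecules, by 1.6 kcal/mol.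

Where does the step lead? It closes the ring of `CC(C)[C@H:1]1[S:5][O:7][CH2:3][C@@:9]1(C)C=O`, in which C1 is bonded to S5, S5 to O7, O7 to C3, C3 to C9 and C9 to C1. The step ends with a reaction energy of -25.0 kcal/mol in electronic energy between the minima at the two ends of the path at B3LYP-D3(BJ)/def2-SVP in the gas phase. The path shows a reaction energy of -21.3 kcal/mol in electronic energy between the minima at the two ends of the path at ωB97M-V/def2-TZVP//B3LYP-D3(BJ)/def2-SVP in the gas phase.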